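Look at what the drawing puts on the reacting atoms in `FC(F)(F)/[CH:8]=[CH:1]/[CH:3]=[CH2:2].O=[N+]([O-])[CH:5]=[CH2:4]>>O=[N+]([O-])[C@@H:5]1[CH2:2][CH:3]=[CH:1][C@@H:8](C(F)(F)F)[CH2:4]1`: a trifluoromethyl group sits on C8, a nitro group sits on C5, and the two remaining ends, C2 and C4, are unsubstituted methylene carbons. The step drawn here, read from left to right, is a Diels-Alder reaction.

What are the two molecules? On the left you have an open-chain diene, four carbons in a row, C2, C3, C1 and C8, with one double bond between C2 and C3 and another between C1 and C8. The trifluoromethyl group on C8 is drawn trans to C3 across that second double bond, and the inner carbons C3 and C1 carry one hydrogen each. On the right you have nitroethene: C5 and C4 joined by a double bond, with the nitro group on C5.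

Which bonds change? Two carbon-carbon bonds form. The new bond C2-C5 joins the methylene end of the diene to the carbon bearing the nitro group, and the new bond C8-C4 joins the carbon bearing the trifluoromethyl group to the methylene end of nitroethene. C2-C3, C1-C8 and C5-C4 each drop to a single bond, and C3-C1 rises to a double bond. No bond breaks.

And the saddle point? Its reacting atoms form a ring of six atoms, and its shape is exo.

What is new in the product? It has a six-membered carbon ring with its one double bond between C3 and C1, and C5 and C8 are now drawn as stereocentres, bearing the nitro and trifluoromethyl groups.

Barriers from the separated molecules, in electronic energy, in the gas phase, on geometries optimised at B3LYP-D3(BJ)/def2-SVP. +1.4 kcal/mol: by so much this step's barrier moves from M06-2X/def2-TZVP, 15.0 kcal/mol, to ωB97M-V/def2-TZVP, 16.4 kcal/mol. Eight of ten of the 3,831 steps of its class computed alike show a move between -0.2 kcal/mol and +1.2 kcal/mol, with a median of +0.7 kcal/mol: this step lies over the upper end of that span. For a next step of this class computed alike: add the class's median to the barrier at M06-2X/def2-TZVP and allow for 0.9 kcal/mol: so near the sum came to the barrier at ωB97M-V/def2-TZVP in eight of ten or more of these steps. Tried on this step: 15.7 kcal/mol expected, 16.4 kcal/mol found at ωB97M-V/def2-TZVP: off by 0.7 kcal/mol, inside the allowance.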